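Student: When somebody quotes "the barrier" of this cycloaddition, which number is meant?

Tutor: Look at the drawn molecules before any number. In `N#C[C:4]#[N+:9][O-:7]` the carbon C4 carries a cyano group and is joined to N9, which bears the formal positive charge, while O7 bears the negative one. In `O=C[C:5](Cl)=[CH2:3]` the carbon C5 carries a chlorine and an aldehyde group, and C3 is a plain methylene end. The C4-C5 bond forms and the O7-C3 bond forms in the same step, giving `N#C[C:4]1=[N:9][O:7][CH2:3][C@@:5]1(Cl)C=O`. The reacting atoms make a ring of five atoms at the saddle point, and the path treated is the one with the aldehyde's carbonyl group s-cis to the reacting double bond.

From the structures alone, the forecaster reasoned that the cyano group would pull the frontier orbitals of the nitrile oxide down toward those of the alkene. It reasoned that the nitrile oxide would still have to bend, and that both partners would give up pi bonding on the way. The forecaster thought that the two groups on C5 would add somewhat to the climb. For the reaction energy, the forecaster argued that trading two pi bonds for two sigma bonds should release much energy, and that the lost conjugation of aldehyde and alkene should take a little of it back.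

Now a convention is needed: what follows is electronic energy at ωB97M-V/def2-TZVP on geometries from B3LYP-D3(BJ)/def2-SVP in the gas phase wherever nothing else is named, with each barrier counted from the separated molecules. On that footing the calculation finds a 15.2 kcal/mol barrier in electronic energy above the separated molecules at ωB97M-V/def2-TZVP//B3LYP-D3(BJ)/def2-SVP in the gas phase. Concerning this height, the blind forecast of 14.0 kcal/mol for the barrier in electronic energy above the separated molecules at ωB97M-V/def2-TZVP//B3LYP-D3(BJ)/def2-SVP in the gas phase was 1.2 kcal/mol too low, which counts as a hit. The blind forecast of -41.0 kcal/mol for the reaction energy in electronic energy between the separate, relaxed molecules of the two sides at ωB97M-V/def2-TZVP//B3LYP-D3(BJ)/def2-SVP in the gas phase was 4.8 kcal/mol too high.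

The same saddle point can be quoted in other kinds of energy. With the vibrations at rest counted in, going from electronic energy to electronic energy with zero-point energy at B3LYP-D3(BJ)/def2-SVP in the gas phase moves the barrier, counted from the separated molecules, by 0.1 kcal/mol, which counts as about the same. The enthalpy of activation is the difference in heat content, thermal energy included, between the saddle point and the starting molecules. For that quantity, going from electronic energy to enthalpy at B3LYP-D3(BJ)/def2-SVP in the gas phase moves the barrier, counted from the separated molecules, by 0.4 kcal/mol, which counts as about the same. The next kind is another matter: going from electronic energy to free energy (harmonic, 1 atm) at B3LYP-D3(BJ)/def2-SVP in the gas phase raises the barrier, counted from the separated molecules, by 11.2 kcal/mol. Treating the softest vibrations after Grimme, the saddle point stands at a 26.9 kcal/mol barrier in free energy (low modes after Grimme, 1 atm) above the separated molecules at ωB97M-V/def2-TZVP//B3LYP-D3(BJ)/def2-SVP in the gas phase. Changing the standard state as well leaves a 25.0 kcal/mol barrier in free energy (low modes after Grimme, 1 M) above the separated molecules at ωB97M-V/def2-TZVP//B3LYP-D3(BJ)/def2-SVP in the gas phase.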